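`C[C:2](=[O:6])[CH:7]=[C:9]=[O:3].FC(F)(F)[C:5]#[CH:8]>>C[c:2]1[o:6][c:5](C(F)(F)F)[cH:8][c:9](=[O:3])[cH:7]1`

`C[C:2](=[O:6])[CH:7]=[C:9]=[O:3].Brc1ccc([C:5]#[CH:8])cc1>>C[c:2]1[o:6][c:5](-c2ccc(Br)cc2)[cH:8][c:9](=[O:3])[cH:7]1`

Read from left to right, both reactions drawn here are of one class: each is a [4+2] cycloaddition of an alpha-oxoketene with an alkyne to a 4H-pyran-4-one.

Both reactions start from the same alpha-oxoketene and end in the same kind of ring. In that ketene, C2 carries a methyl group and a double bond to the ketone oxygen O6. C2 is joined to C7, a carbon with one hydrogen, and C7 is double-bonded to C9, which is double-bonded to O3. The other partner is a terminal alkyne, with C5 and C8 joined by a triple bond and a hydrogen on C8.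

The work is the same in both. Two bonds form: O6-C5 and C9-C8. That joins the ketone oxygen to the substituted alkyne carbon and the ketene's central carbon to the alkyne carbon that bears hydrogen. C2-C7 rises to a double bond, while O6-C2 and C7-C9 drop to single bonds. C5-C8 goes from a triple bond to a double bond.

The one change sits on C5, an atom that takes part directly in a new bond. The trifluoromethyl member has a carbon with three fluorines on C5. The 4-bromophenyl member has a benzene ring on C5, with bromine at the ring position opposite that attachment.

Each product holds a six-membered ring with one oxygen in it. Around that ring run O6, C2, C7, C9, C8 and C5, with the methyl group on C2, O3 on C9 and the varied group on C5.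

The barriers are told in electronic energy, all of them at B3LYP-D3(BJ)/def2-SVP; two barriers that lie 1.0 kcal/mol or less apart count as too close to call; the geometries come from the gas phase for both media; the two barriers have one kind of zero: the separated molecules. In the gas phase the calculation gives 14.7 kcal/mol for the trifluoromethyl member and 10.8 kcal/mol for the 4-bromophenyl member, a gap of 3.9 kcal/mol with the 4-bromophenyl member as the lower. In a conductor-like polarizable continuum model of acetonitrile one finds a barrier of 17.4 kcal/mol for the trifluoromethyl member and of 11.7 kcal/mol for the 4-bromophenyl member, a gap of 5.7 kcal/mol with the 4-bromophenyl member as the lower. Set against the gas phase, the conductor-like model of acetonitrile moves the trifluoromethyl member's barrier by +2.7 kcal/mol and the 4-bromophenyl member's by +0.9 kcal/mol; the 4-bromophenyl member's barrier less the trifluoromethyl member's makes a gap of -3.9 kcal/mol before the change and of -5.7 kcal/mol after, a move of 1.8 kcal/mol. Taking the counted pairs of the class together, 299 pairs of 216 reactions, the sizes of the moves have these medians: 2.6 kcal/mol for a barrier, 0.4 kcal/mol for a gap; for eight of ten gaps the move is 0.7 kcal/mol or less; 196 of the pairs have a gap that is called in the gas phase: in the conductor-like model of acetonitrile the order is kept in 170 of these, turned round in 2 and too close to call in 24; the count holds this pair too. With a further pair of the class in view, the gap in the gas phase carries over to the conductor-like model of acetonitrile as it is, within 0.7 kcal/mol in eight cases of ten; a single barrier is another matter: its median move, 2.6 kcal/mol, is at least twice the gap's, 0.4 kcal/mol; these numbers leave aside how near the continuum model comes to the truth. This pair's gap moves by 1.8 kcal/mol, beyond the 0.7 kcal/mol that eight of ten keep; the 4-bromophenyl member has the lower barrier in the gas phase and in the conductor-like model of acetonitrile alike: the order holds.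

How often such an estimate holds was counted on some computed cases of the class; for further cases it may hold less often.

B3LYP-D3(BJ)/def2-SVP puts the gas-phase barriers too low: on the same geometries ωB97M-V/def2-TZVP gives 22.7 kcal/mol for the trifluoromethyl member and 19.9 kcal/mol for the 4-bromophenyl member.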